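Two bonds have to be made in `Cl[C:6]#[N+:5][O-:3].c1coc([C:4]#[N:9])n1>>Cl[c:6]1[n:5][o:3][c:4](-c2ncco2)[n:9]1`: C6-N9 and O3-C4. No atom leaves either partner. C6-N5 and N9-C4 are triple bonds as drawn, and each ends up as a bond of the new ring. I read the left side now. C6 carries the chlorine and is joined to N5, N5 carries the formal positive charge, and O3 carries the formal negative charge. On the other molecule, C4 is the carbon of the cyano group, N9 is its nitrogen, and C4 hangs on the other ring. So O3 goes to the cyano carbon and C6 goes to the cyano nitrogen. I walk round the new ring: O3, N5, C6, N9, C4, then O3 again. That makes five atoms, and the formal charges are gone from the drawing on the right.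

The step drawn here, read from left to right, is a 1,3-dipolar cycloaddition of a nitrile oxide to a nitrile.

The step is settled, so I turn to its barrier. How high is it? From where do I count? What happens to the number when the method changes and the structures stay?

I need a convention for all of this: the level is ωB97M-V/def2-TZVP//B3LYP-D3(BJ)/def2-SVP in the gas phase and the energies are given in electronic energy, unless something else is named; a barrier is counted from the separated molecules.

I commit to the plain number. The calculation finds a barrier in electronic energy above the separated molecules at ωB97M-V/def2-TZVP//B3LYP-D3(BJ)/def2-SVP in the gas phase that comes to 10.7 kcal/mol.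

Now the zero. The two partners meet in a complex at the reactant end of the path, and that minimum is a starting point of its own. From there I have a barrier in electronic energy above the complex of the two partners at ωB97M-V/def2-TZVP//B3LYP-D3(BJ)/def2-SVP in the gas phase that comes to 15.6 kcal/mol.

How far apart do the two zeros lie where the geometries were optimised? Counted from the complex of the two partners the barrier in electronic energy at B3LYP-D3(BJ)/def2-SVP in the gas phase is 5.9 kcal/mol higher than counted from the separated molecules. One caution: in a basis of this size each partner borrows the other's basis functions once the two are close, which lowers the complex and the transition state by a few kcal/mol against the separated molecules (basis-set superposition).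

I note that and move on to the method. I freeze the structures and change only what evaluates their energy.

Keeping the structures of the saddle point and of the minima on both sides as B3LYP-D3(BJ)/def2-SVP gave them, the barrier in electronic energy above the separated molecules in the gas phase is 7.5 kcal/mol at B3LYP-D3(BJ)/def2-SVP, 5.5 kcal/mol at B3LYP-D3(BJ)/6-31G(d), 10.7 kcal/mol at M06-2X/6-31G(d), 13.6 kcal/mol at ωB97X-D/def2-TZVP and 10.7 kcal/mol at ωB97M-V/def2-TZVP.

I go through these one at a time against the method that made the geometries. I keep the functional and swap the basis set. Set against B3LYP-D3(BJ)/def2-SVP, B3LYP-D3(BJ)/6-31G(d)//B3LYP-D3(BJ)/def2-SVP lowers the barrier, counted from the separated molecules, by 2.0 kcal/mol, both in electronic energy in the gas phase.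

Next I swap both functional and basis set. Set against B3LYP-D3(BJ)/def2-SVP, M06-2X/6-31G(d)//B3LYP-D3(BJ)/def2-SVP raises the barrier, counted from the separated molecules, by 3.2 kcal/mol, both in electronic energy in the gas phase.

I swap both once again. Set against B3LYP-D3(BJ)/def2-SVP, ωB97X-D/def2-TZVP//B3LYP-D3(BJ)/def2-SVP raises the barrier, counted from the separated molecules, by 6.1 kcal/mol, both in electronic energy in the gas phase.

That leaves the far end of the path, with the new ring closed. Where does the step lead?

I note a reaction energy of -58.5 kcal/mol in electronic energy between the minima at the two ends of the path at B3LYP-D3(BJ)/def2-SVP in the gas phase.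

I note a reaction energy of -64.9 kcal/mol in electronic energy between the minima at the two ends of the path at ωB97M-V/def2-TZVP//B3LYP-D3(BJ)/def2-SVP in the gas phase.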